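What did the forecaster have to go on? It could see the structures, the bonds that change, the level, the medium and the question asked, and it could see no number from the calculation. You start from the same place. Look at the step as drawn: `CC(=O)[C@:2](C1CC1)([C:5](=[O:4])[O-:6])[N+:1](=O)[O-]>>CC(=O)[C:2](C1CC1)=[N+:1]([O-])[O-].[C:5](=[O:4])=[O:6]`. As drawn, from left to right, this step is a loss of carbon dioxide from a nitroacetate anion.

Read the left side with me. C2 is a quaternary carbon with four groups on it: an acetyl group, a cyclopropyl ring, the carboxylate carbon C5 with its oxygens O4 and O6, and a nitro group on N1. On the right side C5 stands apart with O4 and O6 as carbon dioxide, and C2 is joined to N1 by a double bond. C5-C2 breaks, C2-N1 and C5-O6 rise to double bonds, and the nitro group's N=O bond drops to a single bond.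

What should a reader of these structures make of that? The forecaster reasoned that the electrons of the breaking bond would stay on C2 and drain into the nitro group. It expected the acetyl group to help as a second acceptor. The forecaster thought the carboxylate and nitro groups on one carbon would repel each other. It reasoned that C2 would turn planar as carbon dioxide left, and that this repulsion would go with it. A driving force of that kind should keep the barrier down, and the forecaster guessed a value for it on that reasoning.

What about the look of the transition state? The forecaster argued that two groups ready to take the charge would keep the transition state early. It expected the charge to reach the oxygens of the nitro and acetyl groups while C5-C2 was stretched by a limited amount, and it guessed a distance for that bond.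

Now open the calculation. Here the level is ωB97M-V/def2-TZVP//B3LYP-D3(BJ)/ma-def2-SVP (with p functions on hydrogen) in a conductor-like polarizable continuum model of water, energies are told in free energy (harmonic, 1 M) and a barrier is measured from the reactant at its lowest located minimum, save where something else is named; the geometries were optimised in that medium too. Start with the two ends of the step. Their balance comes to a -6.2 kcal/mol reaction energy in free energy (harmonic, 1 M) between the separate, relaxed molecules of the two sides at ωB97M-V/def2-TZVP//B3LYP-D3(BJ)/ma-def2-SVP (with p functions on hydrogen) in a conductor-like polarizable continuum model of water.

How high is the pass between them? The computed path crosses a 12.4 kcal/mol barrier in free energy (harmonic, 1 M) above the reactant at its lowest located minimum at ωB97M-V/def2-TZVP//B3LYP-D3(BJ)/ma-def2-SVP (with p functions on hydrogen) in a conductor-like polarizable continuum model of water. The blind forecast of 17.0 kcal/mol for the barrier in free energy (harmonic, 1 M) above the reactant at its lowest located minimum at ωB97M-V/def2-TZVP//B3LYP-D3(BJ)/ma-def2-SVP (with p functions on hydrogen) in a conductor-like polarizable continuum model of water turned out 4.6 kcal/mol too high.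

Next, take the bond that goes. Set a C5-C2 distance of 1.61 Å at the reactant end of the path beside a C5-C2 distance of 2.07 Å at the transition state. As for that stretched bond, the forecast of 2.05 Å for C5-C2 turned out 0.02 Å too short, which counts as a hit.

What has happened to the other bonds by then? By bond order is meant the Wiberg bond order in the IAO basis, by charge the IAO charge, at B3LYP-D3(BJ)/ma-def2-SVP (with p functions on hydrogen). The transition state carries a C5-C2 bond order of 0.37 at the transition state, next to a C2-N1 bond order of 1.06. Turn to C5 and its oxygens, and you read an O6-C5 bond order of 1.72 and a C5-O4 bond order of 1.72.

And the charges on the two carbons of the breaking bond? The calculation has 0.53 e on C5 at the reactant end of the path and -0.04 e on C2. The saddle point of the path carries 0.59 e on C5 at the transition state and -0.11 e on C2.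

Where on the path, then, does this structure stand? C5-C2 stands at 55% of its change in bond order. Along the path the bonds change in one stage. The blind forecast that the transition state would be early does not hold: this is a central transition state.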